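Here is the reaction from which you read the bonds to be made and broken: `N#C[c:8]1[cH:5][cH:9]o[cH:4]1.N#C[C:3]#[CH:2]>>N#C[C:8]1=[CH:5][C@H:9]2O[C@@H:4]1[CH:2]=[C:3]2C#N`. As drawn, from left to right, this step is a Diels-Alder reaction with an alkyne as the dienophile.

Which bonds do you have to make? C9-C3 and C4-C2, two new carbon-carbon bonds. And which do you have to break? None outright: the drawing asks for changes of bond order. C3-C2, the triple bond of the alkyne, becomes a double bond. C9-C5 drops to a single bond, and so does C8-C4, while C5-C8 rises to a double bond.

What are the molecules? On the left you have a furan, a five-membered ring of four carbons and one oxygen, and an alkyne. The furan carries a cyano group on C8. The alkyne has a hydrogen on C2 and a cyano group on C3. On the right stands a single bicyclic molecule, a six-membered carbon ring spanned by an oxygen bridge.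

What sits at the reacting atoms? C9 and C4 are the bridgeheads, and each bears a hydrogen and the bridging oxygen. Next to C9 you find C3 with its cyano group, and next to C4 you find C8 with its own.

All energies are electronic energies in the gas phase; the geometries come from B3LYP-D3(BJ)/def2-SVP and stay the same at both levels; reaction energies are differences between the separate, relaxed molecules of the two sides. This step's reaction energy is -12.8 kcal/mol at M06-2X/def2-TZVP and -17.3 kcal/mol at ωB97M-V/def2-TZVP; the shift is -4.5 kcal/mol. Over 121 counted steps of this class, the shift has its median at -4.1 kcal/mol; -5.1 kcal/mol to -3.3 kcal/mol holds eight of ten; this step, one of those counted, lies inside that span. For a further step in this class, its reaction energy at M06-2X/def2-TZVP less 4.1 kcal/mol stands for the one at ωB97M-V/def2-TZVP, give or take 1.0 kcal/mol (how far the span above reaches from its median); the margin is on the shift between the two levels alone, not on how accurate either level is. On this step: -12.8 kcal/mol less 4.1 kcal/mol gives -16.9 kcal/mol; the value computed at ωB97M-V/def2-TZVP is -17.3 kcal/mol; 0.4 kcal/mol apart, inside the margin.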